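Question: how far can the median barrier of a class stand in for the barrier of one of its members, taken for the addition of `C=CNN` across the double bond of `C=CC`?

Answer. The structures come before the numbers. The labelled reaction is `C[CH:6]=[CH2:3].C=[CH:1][NH:5]N>>C=[CH:1][CH2:3][C@H:6](C)[NH:5]N`. In `C[CH:6]=[CH2:3]` the atoms C6 and C3 are joined by a double bond, and C6 carries a methyl group. In `C=[CH:1][NH:5]N` the nitrogen N5 sits between the vinyl carbon C1 and a terminal amino group. In the product `C=[CH:1][CH2:3][C@H:6](C)[NH:5]N` the vinyl carbon C1 is attached to C3, and N5 is attached to C6. Two bonds form, C3-C1 and C6-N5. One bond breaks, N5-C1. The bond C6-C3 drops to a single bond. The vinyl group thus leaves the nitrogen and lands on one end of the former double bond, while the nitrogen takes the other end. At the saddle point the reacting atoms C1, C3, C6 and N5 close a ring of four atoms.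

How high is the climb through such a ring? On the convention, barriers are counted from the complex of the two partners; unless something else is named they are given in electronic energy, in the gas phase, at ωB97M-V/def2-TZVP//B3LYP-D3(BJ)/def2-SVP. For this reaction the calculation finds a 59.9 kcal/mol barrier in electronic energy above the complex of the two partners at ωB97M-V/def2-TZVP//B3LYP-D3(BJ)/def2-SVP in the gas phase. The path ends with a reaction energy of -18.4 kcal/mol in electronic energy between the minima at the two ends of the path at ωB97M-V/def2-TZVP//B3LYP-D3(BJ)/def2-SVP in the gas phase.

What could have been said before this calculation, from related reactions alone? The members of the class share this much: C3-C1 and C6-N5 form, N5-C1 breaks, and C6-C3 changes its bond order, from two reactant molecules, in the RGD1 data set, computed anew at B3LYP-D3(BJ)/def2-SVP. Nothing else is shared by rule. The numbers of the class are counted over 47 of the reactions of this class from the RGD1 data set that we have computed anew, each with a path of our own that joins its two ends. Counted over them, the anchor is a median barrier of the class of 56.5 kcal/mol in electronic energy above the complex of the two partners. The spread below it is marked by a 10th-percentile barrier of the class of 45.6 kcal/mol, and the energies of reaction are centred on a median reaction energy of the class of -6.9 kcal/mol in electronic energy.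

How close does the card come to the case in hand? Here the class card's estimate of 56.4 kcal/mol for the barrier in electronic energy above the complex of the two partners at ωB97M-V/def2-TZVP//B3LYP-D3(BJ)/def2-SVP in the gas phase, made without this reaction, came out 3.5 kcal/mol too low. What error does the card carry by its own count? Its test on itself yields a mean absolute error of 7.3 kcal/mol for the card's own estimate of the barrier in electronic energy (the median of the other members), each member left out in turn, and for 15% of the members the left-out estimate lies within two kcal/mol of the calculated barrier.

Do the lengths at the saddle point transfer as the barrier does? The optimised saddle point has C3-C1 at 2.28 Å and C6-N5 at 1.62 Å and N5-C1 at 1.48 Å at the transition state. For the carbon-carbon bond that forms, the class card's estimate of 1.78 Å for C3-C1 at the transition state, made without this reaction, came out 0.50 Å too short. For the carbon-nitrogen bond that forms, the class card's estimate of 2.02 Å for C6-N5 at the transition state, made without this reaction, came out 0.40 Å too long. For the bond that breaks, the class card's estimate of 1.54 Å for N5-C1 at the transition state, made without this reaction, came out 0.06 Å too long. The short end of the class's spread is given by a 10th-percentile C3-C1 length of 1.60 Å at the transition states of the class and a 10th-percentile N5-C1 length of 1.52 Å.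

Which of the two new bonds has come further in this ring? On the measure, the bond orders are of Wiberg's kind, in the IAO basis, at B3LYP-D3(BJ)/def2-SVP. By that measure, at the transition state, C6-N5 is further along than C3-C1, and at the transition state, N5-C1 is less advanced than C6-N5.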